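`CS[C:1](=[S:9])[O:4][C:5](C)(CC(=O)C(F)(F)F)[CH3:8]`

What does "the barrier" of a single saddle point mean, when that saddle point can be quoted with several different numbers?

The bonds change in a ring of six atoms, H8, S9, C1, O4, C5 and C8, in the reaction `CS[C:1](=[S:9])[O:4][C:5](C)(CC(=O)C(F)(F)F)[CH3:8]>>CS[C:1]([SH:9])=[O:4].C[C:5](CC(=O)C(F)(F)F)=[CH2:8]`. As drawn, from left to right, this step is a Chugaev elimination. In the reactant, C1 carries the methylthio group, a double bond to S9 and a single bond to O4. O4 is bonded to C5, and C5 carries a methyl group, the methyl carbon C8 and a chain that ends in a ketone with a trifluoromethyl group. H8 sits on C8. The ketone and the trifluoromethyl group stand outside the ring, and none of their bonds is drawn as changing.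

Reading across the arrow, H8-S9 forms, while H8-C8 and C5-O4 break. C8-C5 rises to a double bond, O4-C1 rises to a double bond, and C1-S9 drops to a single bond. How high is the pass for this reorganisation, and what does that height depend on? Does the number stay put when the same structures are handed to other levels of theory? And where does the step end?

Any height needs a stated convention. The setting, unless another is named: electronic energy, ωB97M-V/def2-TZVP//B3LYP-D3(BJ)/def2-SVP, the gas phase, with a barrier measured from the reactant at its lowest located minimum. For the passage through the ring of atoms, the calculation gives a barrier of 36.7 kcal/mol at ωB97M-V/def2-TZVP//B3LYP-D3(BJ)/def2-SVP in the gas phase, in electronic energy, above the reactant at its lowest located minimum.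

What becomes of this number when the structures stay as they are and only the energy evaluation changes? With the saddle point and the minima on both sides kept as optimised at B3LYP-D3(BJ)/def2-SVP, the barrier in electronic energy above the reactant at its lowest located minimum in the gas phase comes to 28.4 kcal/mol at B3LYP-D3(BJ)/def2-SVP, 39.8 kcal/mol at M06-2X/6-31G(d), 32.9 kcal/mol at ωB97X-D/6-311+G(d,p) and 36.7 kcal/mol at ωB97M-V/def2-TZVP. How far does each evaluation stand from the one that supplied the geometries? From B3LYP-D3(BJ)/def2-SVP to M06-2X/6-31G(d)//B3LYP-D3(BJ)/def2-SVP the barrier, counted from the reactant at its lowest located minimum, rises by 11.4 kcal/mol; both barriers are in electronic energy in the gas phase. In the same way, from B3LYP-D3(BJ)/def2-SVP to ωB97X-D/6-311+G(d,p)//B3LYP-D3(BJ)/def2-SVP the barrier, counted from the reactant at its lowest located minimum, rises by 4.5 kcal/mol; both barriers are in electronic energy in the gas phase.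

Where does the step lead? The path ends with a 4.9 kcal/mol reaction energy at B3LYP-D3(BJ)/def2-SVP in the gas phase, in electronic energy, between the minima at the two ends of the path. It also ends with a 5.5 kcal/mol reaction energy at ωB97M-V/def2-TZVP//B3LYP-D3(BJ)/def2-SVP in the gas phase, in electronic energy, between the minima at the two ends of the path.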